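The bonds to be made and broken in `COC(=O)[C:4]1=[CH:8][C@@H:9]2[C@@H](Cl)[C@H](C)[C@H:3]1[O:7][C:2]2=O>>COC(=O)[C:4]1=[CH:3][C@@H](C)[C@H](Cl)[CH:9]=[CH:8]1.O=[C:2]=[O:7]` are two, C9-C2 and C3-O7, and both break.

The step drawn here, read from left to right, is a retro-Diels-Alder loss of carbon dioxide from the bicyclic adduct of a 2-pyrone and an alkene.

The reactant `COC(=O)[C:4]1=[CH:8][C@H:9]2[C:2](=O)[O:7][C@@H:3]1[C@@H](C)[C@@H]2Cl` is a bicyclic lactone built on a six-membered carbocycle, with C3 and C9 as its bridgeheads, each carrying one hydrogen. Three two-atom bridges join these bridgeheads. The first is C4 and C8, linked by the drawn double bond; C8 has one hydrogen, and C4 has the methyl ester group in place of one. The second is a pair of unlabelled carbons, one bearing a methyl group and bonded to C3, the other bearing chlorine and bonded to C9. The third is O7 and C2, the lactone link, in which C2 also carries a carbonyl oxygen. C3-O7 joins one bridgehead to the ring oxygen, and C9-C2 joins the other bridgehead to the carbonyl carbon.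

With these two bonds broken, O7 and C2 leave as carbon dioxide, `O=[C:2]=[O:7]`, in which O7-C2 rises to a double bond. The six-membered carbocycle stays behind as the product `COC(=O)[C:4]1=[CH:3][C@@H](C)[C@H](Cl)[CH:9]=[CH:8]1`, a cyclohexadiene. In that ring, C9-C8 rises to a double bond, C4-C3 rises to a double bond, and C8-C4 drops to a single bond. The methyl ester group stands at C4, an inner carbon of the diene.

Every structure stays as optimised in the gas phase; a solvent model changes the energy alone; the zero of every barrier is the reactant at its lowest located minimum; one level serves throughout, B3LYP-D3(BJ)/def2-SVP, and the energies are electronic.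

This step's barrier is 31.6 kcal/mol in a conductor-like polarizable continuum model of acetonitrile and 31.8 kcal/mol in the SMD (solvation model based on density) continuum model of acetonitrile; that makes a shift of +0.2 kcal/mol.

Across the 400 steps counted in this class, the shift of the barrier has +0.3 kcal/mol as its median and +0.1 kcal/mol to +0.4 kcal/mol as the span of eight in ten; this step is one of the counted; it lies within that span.

If a further step of this class is in question, add 0.3 kcal/mol to the value in the conductor-like model of acetonitrile, and the result estimates that step's barrier in the SMD model of acetonitrile, the margin being 0.2 kcal/mol, the farthest that the span runs from its median; the margin speaks of the shift alone and leaves open whether either model is right; the margin of this class is larger than half of its median shift (0.2 kcal/mol against 0.3 kcal/mol): in eight of ten counted steps the barrier shifts the same way, by +0.1 kcal/mol at one end and +0.4 kcal/mol at the other.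

With this step's own numbers the rule reads 31.6 kcal/mol plus 0.3 kcal/mol, or 31.9 kcal/mol; in the SMD model of acetonitrile the calculation finds 31.8 kcal/mol; the gap, 0.1 kcal/mol, lies inside the margin; without the 0.3 kcal/mol of the rule the gap is 0.2 kcal/mol.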